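`CO[C:2](=[CH2:5])[CH2:6][N:1]=[N+:8]=[N-:4]`

Notes for later me. Bonds to make and break: N4-C5 forms and N1-C6 breaks, and the step as drawn is `CO[C:2](=[CH2:5])[CH2:6][N:1]=[N+:8]=[N-:4]>>CO[C:2]([CH2:5][N:4]=[N+:8]=[N-:1])=[CH2:6]`. As drawn, from left to right, this step is a [3,3]-sigmatropic shift of an allylic azide (Winstein rearrangement). The molecules on the two sides of this step are the same, though atoms have changed places: the step is degenerate.

Reading the labels on the left side: C2 carries the methoxy group and stands between two carbons, C5 and C6. Its three neighbours are the methoxy oxygen, C5 and C6. C2-C5 is the drawn double bond, so C5 is a bare methylene end. C6 is the methylene that holds the azide through N1, and the nitrogen chain runs N1, N8, N4, with N4 as the free end. On the right side the same three nitrogens are read the other way: N4 sits on C5 and N1 is the free end. N8 is the middle atom of the chain on both sides. In the drawing, C6-C2 rises to a double bond and C2-C5 drops to a single bond. The methyl on the oxygen stays out of all the drawn changes.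

Written as a line, the atoms in play run N4, N8, N1, C6, C2, C5. The new bond N4-C5 joins the two ends of that line, and the bond that breaks, N1-C6, is its central link. So the carbon skeleton and the nitrogen chain each stay whole, and the attachment of the chain moves from C6 to C5.

The drawing leaves open where the pass lies and how high it is, so I take the path from the left side to the right.

Conventions for these notes: unless the sentence names something else, read every energy as electronic energy at B3LYP-D3(BJ)/def2-SVP in the gas phase and every barrier as measured from the minimum at the reactant end of the path. Also, bond orders are Wiberg bond orders in the IAO basis. Along the path the bonds change in one stage.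

Look at N4 and C5, then N1 and C6: 1% of the way along the stretch of the path in which the bonds change, the electronic energy at B3LYP-D3(BJ)/def2-SVP in the gas phase lies 9.2 kcal/mol above the minimum at the reactant end of the path; N4-C5 measures 2.69 Å (bond order 0.04), N1-C6 measures 1.53 Å (0.89).

Where does the transition state lie? The transition state lies at 51% of the stretch of the path in which the bonds change.

How much of the bond-order change is done by that point? The two forming and breaking bonds have made 52% of their change in bond order at the transition state, on average: by that measure (under 40% early, over 60% late) it is central; where it lies on the way, in per cent of the stretch, is another measure.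

How high is that saddle point? The climb comes out as a barrier of 27.9 kcal/mol at B3LYP-D3(BJ)/def2-SVP in the gas phase, in electronic energy, above the minimum at the reactant end of the path. Next to it goes a barrier of 30.3 kcal/mol at ωB97M-V/def2-TZVP//B3LYP-D3(BJ)/def2-SVP in the gas phase, in electronic energy, above the minimum at the reactant end of the path.

Then the same atoms again, N4 with C5 and N1 with C6: 75% of the way along the stretch of the path in which the bonds change, the electronic energy at B3LYP-D3(BJ)/def2-SVP in the gas phase lies 20.6 kcal/mol above the minimum at the reactant end of the path; N4-C5 measures 1.65 Å (bond order 0.78), N1-C6 measures 2.32 Å (0.17).

From the point at 75% of that stretch the energy has 17.4 kcal/mol yet to fall to the minimum at the product end of the path. Overall the calculation has a reaction energy of 3.2 kcal/mol at B3LYP-D3(BJ)/def2-SVP in the gas phase, in electronic energy, between the minima at the two ends of the path.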